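`COC(=O)[C:9]1=[C:3](c2ccccc2F)[N:7](C)[C:4](=[O:1])[C:10]1=[O:6]`

What changes when the group on C3 is cyclopropyl in place of 2-fluorophenyl?

Look first at the two reactants, `COC(=O)[C:9]1=[C:3](c2ccccc2F)[N:7](C)[C:4](=[O:1])[C:10]1=[O:6]` and `COC(=O)[C:9]1=[C:3](C2CC2)[N:7](C)[C:4](=[O:1])[C:10]1=[O:6]`. Each is built on a five-membered ring. In both, N7 bears a methyl group, C9 bears the ester group, and C4 and C10 each carry a carbonyl oxygen. C3 bears the 2-fluorophenyl group in one member and the cyclopropyl group in the other.

The step for the 2-fluorophenyl member is `COC(=O)[C:9]1=[C:3](c2ccccc2F)[N:7](C)[C:4](=[O:1])[C:10]1=[O:6]>>COC(=O)[C:9](/[C:3](c1ccccc1F)=[N:7]/C)=[C:10]=[O:6].[C-:4]#[O+:1]`. Now follow the atoms. N7-C4 and C4-C10 break, and C4 leaves with O1 as carbon monoxide. C4-O1 rises to a triple bond, N7-C3 rises to a double bond, C9-C3 drops to a single bond and C10-C9 rises to a double bond, and an open chain remains. The cyclopropyl member changes the very same bonds. The varied group stands directly on a reacting atom: both ring bonds of C3 change, and the group stays attached.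

The forecaster reasoned that C3 would take on a developing positive character in the transition state. It expected the cyclopropyl group to feed electron density into that carbon as a strong donor. The forecaster thought the 2-fluorophenyl group would be a weaker donor, with its ortho fluorine pulling density away. It reasoned that the ortho substituent would twist the aryl plane out of conjugation with the forming imine. The forecaster expected the aryl ring to lower the reactant more than the transition state. The forecaster concluded that the cyclopropyl member would have the lower barrier and that a real gap would separate the two.

Barriers are counted from the reactant at its lowest located minimum; unless something else is named they are given in electronic energy, in the gas phase, at ωB97M-V/def2-TZVP//B3LYP-D3(BJ)/def2-SVP. Taking the direction first, the blind forecast that the cyclopropyl member would have the lower barrier does not hold: the barrier in electronic energy above the reactant at its lowest located minimum at ωB97M-V/def2-TZVP//B3LYP-D3(BJ)/def2-SVP in the gas phase for the cyclopropyl member, 43.9 kcal/mol, is higher than that for the 2-fluorophenyl member, 42.7 kcal/mol. The blind forecast of 1.5 kcal/mol for the gap by which the cyclopropyl member would lie below the other, both barriers taken in electronic energy above the reactant at its lowest located minimum at ωB97M-V/def2-TZVP//B3LYP-D3(BJ)/def2-SVP in the gas phase, came out 2.7 kcal/mol too large. From one member to the other, the calculation has it this way: the barrier in electronic energy above the reactant at its lowest located minimum at ωB97M-V/def2-TZVP//B3LYP-D3(BJ)/def2-SVP in the gas phase of the cyclopropyl member lies 1.2 kcal/mol above that of the 2-fluorophenyl member.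

Next come the two transition states. Charges are IAO charges and bond orders are Wiberg bond orders in the IAO basis, at B3LYP-D3(BJ)/def2-SVP. The two bonds to ask about are the ones that break, N7-C4 and C4-C10, along with the atoms they join. The two members are about the same in the share of its change in bond order that N7-C4 has made, the share of its change in bond order that C4-C10 has made, the charge on N7, the charge on C4 and the charge on C10, all at the transition state. As for the position of the saddle point on the path, the transition state is late in both members.

At the far end of the step stand the open chain and carbon monoxide, and the reaction energy in electronic energy between the separate, relaxed molecules of the two sides at ωB97M-V/def2-TZVP//B3LYP-D3(BJ)/def2-SVP in the gas phase for the cyclopropyl member, 30.1 kcal/mol, is higher than that for the 2-fluorophenyl member, 28.4 kcal/mol. One more comparison sets the two barriers side by side again: the barrier in electronic energy above the reactant at its lowest located minimum at B3LYP-D3(BJ)/def2-SVP in the gas phase for the cyclopropyl member, 46.7 kcal/mol, is higher than that for the 2-fluorophenyl member, 45.4 kcal/mol.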